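`CCc1cccc([C:9]#[N+:3][S-:2])c1.Br[C:4]#[CH:7]>>CCc1cccc(-[c:9]2[n:3][s:2][c:4](Br)[cH:7]2)c1`

`O=C(c1cccc([C:9]#[N+:3][S-:2])c1)C(F)(F)F.Br[C:4]#[CH:7]>>O=C(c1cccc(-[c:9]2[n:3][s:2][c:4](Br)[cH:7]2)c1)C(F)(F)F`

The pair shown is made of two reactions of a single class: each time, from left to right as drawn, a 1,3-dipolar cycloaddition of a nitrile sulfide to an alkyne.

The single change between the two: the ethyl member carries an ethyl group where the trifluoroacetyl member carries a trifluoroacetyl group. In the ethyl member the group is bound to the benzene ring through a methylene carbon, and in the trifluoroacetyl member through a carbonyl carbon that also bears a trifluoromethyl group.

Left-hand side, both members: two molecules. One is the nitrile sulfide, with C9 on the benzene ring, C9 triply bonded to N3, and N3 bonded to S2; N3 has the formal plus charge and S2 the formal minus charge. The other is the alkyne, with bromine on C4, hydrogen on C7 and a triple bond between those two carbons.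

Right-hand side: one molecule, holding a new five-membered ring of one sulfur, one nitrogen and three carbons. Round the ring the order is C9, N3, S2, C4, C7, and the formal charges are gone. C9-C7 forms and S2-C4 forms; these two new bonds close the ring. No drawn bond breaks. C9-N3 is drawn triple on the left and double on the right, and C7-C4 is drawn the same way.

Where the group sits, on each side: on the benzene ring, meta to the ring carbon bonded to C9. Counting out from C9: that ring carbon, then a ring carbon with hydrogen, then the ring carbon bearing the group. So the group is on none of the atoms whose bonds change, and next to none of them.

Which member has the lower, that is the more negative, reaction energy is said only for differences above 1.0 kcal/mol; the four numbers rest on the structures optimised at B3LYP-D3(BJ)/def2-SVP, on which the harmonic frequencies are computed at the same level; one definition serves both members: right-hand side less left-hand side, taken between the separate, relaxed molecules of the two sides; neither the level nor the medium changes: each number is a reaction energy at B3LYP-D3(BJ)/def2-SVP in the gas phase; zero-point correction means adding, for each molecule, the energy that its harmonic vibrations keep at absolute zero.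

Taken in electronic energy, the reaction energy is -83.8 kcal/mol in the ethyl member's case and -86.4 kcal/mol in the trifluoroacetyl member's: the trifluoroacetyl member is lower in reaction energy by 2.6 kcal/mol.

The ethyl member has a reaction energy of -80.0 kcal/mol in the zero-point-corrected energy, the trifluoroacetyl member one of -82.4 kcal/mol; the two differ by 2.4 kcal/mol, with the trifluoroacetyl member the lower.

On paper, the trifluoroacetyl member's reaction forwards and the ethyl member's backwards add up to an exchange, whose energy is the trifluoroacetyl member's reaction energy less the ethyl member's.

The ethyl member's reaction energy shifts by +3.8 kcal/mol between electronic energy and the zero-point-corrected energy; the trifluoroacetyl member's shifts by +4.0 kcal/mol; with its sign, the difference is -2.6 kcal/mol before and -2.4 kcal/mol after the change, 0.2 kcal/mol apart.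

For 434 counted pairs from 325 reactions of the class, this change of the kind of energy shifts a reaction energy by 4.1 kcal/mol and the difference within a pair by 0.1 kcal/mol, median sizes; in eight pairs out of ten the difference changes by at most 0.3 kcal/mol; 229 pairs can be ranked in electronic energy, and in the zero-point-corrected energy the ranking is unchanged in 218, reversed in none and lost, as too close, in 11; the pairs counted for the class include this pair.

On a further pair from this class, the difference in electronic energy serves as the estimate in the zero-point-corrected energy, to within 0.3 kcal/mol eight times out of ten; the lower member stays the lower in 218 of 229 pairs that can be ranked; for a single reaction energy the median shift is 4.1 kcal/mol: at least twice a difference's 0.1 kcal/mol; whether the harmonic treatment is right in itself, these counts do not say.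

This pair's own difference changes by 0.2 kcal/mol between the two settings, within the rule's 0.3 kcal/mol; the ranking is the same both times: the trifluoroacetyl member lies lower in electronic energy and in the zero-point-corrected energy.

How often such an estimate holds was counted on some computed cases of the class; for further cases it may hold less often.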